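In `[CH2:4]=[CH:3][CH:6]=[CH2:7].C/[N:1]=[CH:9]/C1OCCO1>>C[N:1]1[CH2:7][CH:6]=[CH:3][CH2:4][C@@H:9]1C1OCCO1` I have to make C4-C9 and C7-N1. Neither bond exists yet in the two molecules. Two bonds form, and the others rearrange around them. C9-N1 drops to a single bond. C4-C3 drops to a single bond, and so does C6-C7. C3-C6 rises to a double bond. N1, C7, C6, C3, C4 and C9 make up a ring of six atoms in the product. The methyl group on N1 and the ring with two oxygens on C9 stay as drawn.

Now the one change. The parent diene is `C=CC=C`. The other diene is `O=[N+]([O-])/[CH:4]=[CH:3]/[CH:6]=[CH2:7]`. Its partner is the same molecule, `C/N=C/C1OCCO1`. C4 carries a nitro group in place of hydrogen. I call the two cases the hydrogen member and the nitro member. The group stands directly on an atom that gains a bond. C7 stays a methylene end in each.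

I have three questions. What happens to the barrier? How far does each new bond get at the transition state? Where does the charge sit on the reacting atoms?

I need energies now, and energies are given in electronic energy at ωB97M-V/def2-TZVP//B3LYP-D3(BJ)/def2-SVP in the gas phase and a barrier is counted from the separated molecules, unless something else is named. I put the two members side by side in the calculation, and from the hydrogen member to the nitro member the barrier in electronic energy above the separated molecules at ωB97M-V/def2-TZVP//B3LYP-D3(BJ)/def2-SVP in the gas phase goes down by 4.1 kcal/mol, from 25.8 kcal/mol to 21.7 kcal/mol.

Next, the transition states. Each member passes through an endo transition state, with a ring of six reacting atoms. For the bonds and atoms, charges are IAO charges and bond orders are Wiberg bond orders in the IAO basis, at B3LYP-D3(BJ)/def2-SVP.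

The group sits on C4. The bond to ask about next is C4-C9. How far has it come? The share of its change in bond order that C4-C9 has made at the transition state of the nitro member, 31%, is smaller than that at the transition state of the hydrogen member, 41%. Then I turn to the other end of the diene, and the share of its change in bond order that C7-N1 has made at the transition state of the hydrogen member, 37%, is smaller than that at the transition state of the nitro member, 44%. I set the two bonds against each other for the hydrogen member, and C4-C9 and C7-N1 are about equally far along at the transition state of the hydrogen member. Where on the path do the two members stand? The transition state is early in both members.

Where does the step end? In the calculation, the reaction energy in electronic energy between the separate, relaxed molecules of the two sides at ωB97M-V/def2-TZVP//B3LYP-D3(BJ)/def2-SVP in the gas phase for the hydrogen member, -35.5 kcal/mol, and that for the nitro member, -34.8 kcal/mol, are about the same. I look back at the two barriers, and the barrier in electronic energy above the separated molecules at B3LYP-D3(BJ)/def2-SVP in the gas phase for the hydrogen member, 18.2 kcal/mol, is higher than that for the nitro member, 13.2 kcal/mol.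

Now the computed charges. I start at the carbon that bears the group, and the charge on C4 at the transition state of the nitro member, -0.14 e, is more positive than that at the transition state of the hydrogen member, -0.29 e. Then I go to the other diene end, where the charge on C7 at the transition state of the nitro member, -0.16 e, is more positive than that at the transition state of the hydrogen member, -0.19 e. On the partner I take the carbon, and the charge on C9 at the transition state of the hydrogen member, -0.02 e, and that at the transition state of the nitro member, 0.00 e, are about the same. I end on the nitrogen, and the charge on N1 at the transition state of the hydrogen member, -0.29 e, is more negative than that at the transition state of the nitro member, -0.24 e.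

Does the charge on N1 at the transition state go along with the barrier here?

In this pair the lower barrier in electronic energy above the separated molecules at ωB97M-V/def2-TZVP//B3LYP-D3(BJ)/def2-SVP in the gas phase goes with the less negative charge on N1 at the transition state.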